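`C[Si](C)(C)[CH:5]=[N+:6]=[N-:8].FC(F)(F)[C:7]#[CH:4]`

The ring in which the bonds change has five atoms, C5, N6 and N8 from one molecule and C4 and C7 from the other: `C[Si](C)(C)[CH:5]=[N+:6]=[N-:8].FC(F)(F)[C:7]#[CH:4]>>C[Si](C)(C)[C@@H:5]1[N:6]=[N:8][C:7](C(F)(F)F)=[CH:4]1`.

As drawn, from left to right, this step is a 1,3-dipolar cycloaddition of a diazo compound to an alkyne.

What is the diazo compound? It is `C[Si](C)(C)[CH:5]=[N+:6]=[N-:8]`, with a chain of three atoms: C5, N6 and N8. N6 carries the formal positive charge and N8 the formal negative charge. C5 bears one hydrogen and a trimethylsilyl group.

What is the alkyne? It is `FC(F)(F)[C:7]#[CH:4]`, with a triple bond between C4 and C7. C4 is the terminal carbon and bears one hydrogen. C7 bears the trifluoromethyl group.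

What stands on the product side? It is a single molecule, `C[Si](C)(C)[C@@H:5]1[N:6]=[N:8][C:7](C(F)(F)F)=[CH:4]1`: a five-membered ring that holds both nitrogens and carries no formal charges. C5 is drawn as a stereocentre there.

Which bonds are new? Two bonds form: C5-C4 and N8-C7. The first joins the carbon bearing the silyl group to the terminal alkyne carbon, and the second joins the terminal nitrogen to the carbon bearing the trifluoromethyl group.

Which bonds are gone? No pair of atoms loses its connection in the drawing, but multiple bonds are lost. C5-N6 drops to a single bond, and C4-C7 drops to a double bond.

Both reaction energies are taken between the separate, relaxed molecules of the two sides, the reactant side's energy being taken off the product side's; in this class two molecules become one; energies, geometries and harmonic frequencies alike come from B3LYP-D3(BJ)/def2-SVP, gas phase; 298.15 K, every species an ideal gas at 1 atm.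

In electronic energy the reaction energy is -61.9 kcal/mol, in free energy -44.5 kcal/mol: this step's correction comes to +17.4 kcal/mol.

By itself the entropy term is +14.1 kcal/mol: of two molecules' translation and rotation only one molecule's is left in the product; zero-point energy and thermal enthalpy make up the other +3.3 kcal/mol of the correction.

Across all classes, over 22,021 computed steps in which two molecules become one (none larger than 28 non-hydrogen atoms), the corrections have their median at +18.1 kcal/mol; +16.1 kcal/mol to +19.7 kcal/mol holds four in five; for a step whose class is not counted, that gives: electronic reaction energy plus 18.1 kcal/mol, margin 2.0 kcal/mol. That count is mostly of cycloadditions, though, and a whole class of any kind can lie outside its margin, often at about 15 kcal/mol.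

For the 479 steps counted in this class alone the correction has a median of +17.6 kcal/mol and spans +15.8 kcal/mol to +19.3 kcal/mol in four cases of five; the step told here stands inside that range.

Knowing the class sharpens the estimate: add 17.6 kcal/mol to the electronic reaction energy of a further step to reach the one in free energy, margin 1.8 kcal/mol, as far as that range reaches from the median; it is the correction's spread that the margin measures: how accurate the reaction energy is at this level is another matter.

For this step the coarser estimate is -43.8 kcal/mol, the computed value -44.5 kcal/mol: 0.7 kcal/mol away, inside the coarser rule's margin of 2.0 kcal/mol.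

The class's rule yields -61.9 kcal/mol plus 17.6 kcal/mol, that is -44.3 kcal/mol, and leaves 0.2 kcal/mol to the computed -44.5 kcal/mol: inside the class's margin of 1.8 kcal/mol; here the class's rule comes nearer.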